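Let us start where the forecaster started, with nothing but the two drawings on the board. The forecaster thought of a cycloaddition between a four-carbon chain and a ring double bond. Before we follow that thought, we fix the names: partner A is `[CH2:9]=[CH:4]/[CH:3]=[CH:1]/[N+](=O)[O-]`, which bears C1, C3, C4 and C9, and partner B is `CN1C(=O)[CH:8]=[CH:6]C1=O`, which bears C6 and C8. The whole step, with labels, is `O=[N+]([O-])/[CH:1]=[CH:3]/[CH:4]=[CH2:9].CN1C(=O)[CH:8]=[CH:6]C1=O>>CN1C(=O)[C@@H:8]2[CH2:9][CH:4]=[CH:3][C@@H:1]([N+](=O)[O-])[C@@H:6]2C1=O`. Reading the drawing, the nitro group stands on C1, and C9 is the methylene end of the same chain. In the other molecule, C6 and C8 are the two ring carbons that lie between the carbonyl groups of a five-membered ring. C9-C8 forms and C1-C6 forms. C4-C3 rises to a double bond. C9-C4 drops to a single bond, C3-C1 drops to a single bond, and C8-C6 drops to a single bond. The reacting atoms close a ring of six atoms at the saddle point, and the approach that we look at is the exo one.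

Now the reasoning from the structures alone. The forecaster reasoned that both molecules carry groups that pull electrons toward themselves, so that the pairing should be somewhat mismatched. It reasoned that the nitro group should push the barrier above that of a plain chain of the same kind. The forecaster judged the ring double bond to be very reactive, and it expected this to keep the climb within bounds. On the geometry, the forecaster argued that the carbon with the nitro group should be the deactivated end. It expected the methylene end to bind more tightly, so that C9-C8 would be the shorter contact and C1-C6 would be noticeably longer. Finally, the forecaster expected a ring closure that releases much energy, with contacts that would still stand well above their product lengths, and it guessed an early transition state.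

We turn to the optimised saddle point, bond by bond. It is a true saddle point with a single imaginary frequency of 439i cm-1. At the methylene end we find a C9-C8 distance of 2.26 Å at the transition state. On that contact, the forecast of 2.18 Å for C9-C8 came out 0.08 Å too short, which counts as a hit. For scale, the same pair of atoms ends at a C9-C8 distance of 1.54 Å at the product end of the path. At the carbon that bears the nitro group, the structure has a C1-C6 distance of 2.31 Å at the transition state. The forecast of 2.52 Å for C1-C6 came out 0.21 Å too long. Side by side, C9-C8 at the transition state, 2.26 Å, is shorter than C1-C6, 2.31 Å.

How far have the bonds come at that point? We need a convention here: the charges are IAO charges and the bond orders are of Wiberg's kind, in the IAO basis, at B3LYP-D3(BJ)/def2-SVP. By that measure, the bond order of C9-C8 at the transition state, 0.33, and that of C1-C6, 0.29, are about the same. The changes within the chain appear as C9-C4 with a bond order of 1.52 at the transition state and C4-C3 with a bond order of 1.36. As for the flow of electrons between the two molecules, partner A has given up 0.06 e of charge at the transition state. The frontier orbitals give us the background for that number: the gap from the HOMO of partner A to the LUMO of partner B at B3LYP-D3(BJ)/def2-SVP, 4.8 eV, and the gap from the HOMO of partner B to the LUMO of partner A at B3LYP-D3(BJ)/def2-SVP, 4.7 eV, are about the same. In terms of progress, the two forming bonds have made 31% of their change in bond order on average at the transition state. Where the saddle point lies along the path: the blind forecast that the transition state would be early holds: the transition state is early.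

What remains is the height of the climb, and for that we state how the energies are counted: what follows is electronic energy at ωB97M-V/def2-TZVP on geometries from B3LYP-D3(BJ)/def2-SVP in the gas phase wherever nothing else is named, with each barrier counted from the separated molecules. We look at the cost of bending each molecule into its shape at the saddle point, where the electronic distortion energy of partner B at B3LYP-D3(BJ)/def2-SVP in the gas phase, 7.6 kcal/mol, is smaller than that of partner A, 18.3 kcal/mol. Against that cost stands an electronic interaction energy of -15.5 kcal/mol between the two distorted partners at the transition state at B3LYP-D3(BJ)/def2-SVP in the gas phase. At the level of the geometry this leaves a barrier of 10.3 kcal/mol in electronic energy above the separated molecules at B3LYP-D3(BJ)/def2-SVP in the gas phase. The ring closure as a whole has a reaction energy in electronic energy between the separate, relaxed molecules of the two sides at ωB97M-V/def2-TZVP//B3LYP-D3(BJ)/def2-SVP in the gas phase that comes to -51.4 kcal/mol. With the single-point energies the computation arrives at a barrier of 17.3 kcal/mol in electronic energy above the separated molecules at ωB97M-V/def2-TZVP//B3LYP-D3(BJ)/def2-SVP in the gas phase. Set beside this figure, the blind forecast of 15.0 kcal/mol for the barrier in electronic energy above the separated molecules at ωB97M-V/def2-TZVP//B3LYP-D3(BJ)/def2-SVP in the gas phase came out 2.3 kcal/mol too low.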